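What sits on the atoms that react in `[F:2][C:1][F:8].CC(=O)OCC(C)(C)[C:5]#[CH:3]>>CC(=O)OCC(C)(C)[C:5]1=[CH:3][C@@:1]1([F:2])[F:8]`? C1 bears two fluorines and nothing else. C3 bears one hydrogen and is joined to C5 by the triple bond. C5 is joined to a quaternary carbon with two methyl groups and a methylene group, and that methylene leads through an oxygen to the ester group. Two bonds form, C1-C3 and C1-C5. As drawn, from left to right, this step is an addition of a singlet carbene to an alkyne (a cyclopropene forms).

What has to be known, then, is how hard this addition is and what it pays. From the structures alone, what would a careful reader say? The forecaster reasoned that the two fluorines donate into the empty orbital of the carbene and make it less reactive. It thought alkynes poorer partners for carbenes than alkenes. It reasoned that the pi bond of an alkyne is shorter and held more tightly. From that one would expect a real barrier. For the whole step the forecaster reasoned that one pi bond gives way to two new sigma bonds. It expected an exothermic step despite the new ring.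

A height means nothing until its terms are fixed, and here they are: barriers are counted from the separated molecules; unless something else is named they are given in electronic energy, in the gas phase, at ωB97M-V/def2-TZVP//B3LYP-D3(BJ)/def2-SVP. On those terms the calculation finds a barrier of 11.5 kcal/mol in electronic energy above the separated molecules at ωB97M-V/def2-TZVP//B3LYP-D3(BJ)/def2-SVP in the gas phase. The blind forecast of 10.0 kcal/mol for the barrier in electronic energy above the separated molecules at ωB97M-V/def2-TZVP//B3LYP-D3(BJ)/def2-SVP in the gas phase lies 1.5 kcal/mol under the calculated value and counts as a hit.

A sceptic asks next where the count begins. The two partners also form a complex, and from that minimum the climb comes out as a barrier of 14.0 kcal/mol in electronic energy above the complex of the two partners at ωB97M-V/def2-TZVP//B3LYP-D3(BJ)/def2-SVP in the gas phase. How far apart do the two zeros lie? Counted from the complex of the two partners the barrier in electronic energy at B3LYP-D3(BJ)/def2-SVP in the gas phase is 4.2 kcal/mol higher than counted from the separated molecules. Keep basis-set superposition in mind: with a double-zeta basis, partners that sit close use each other's basis functions, so the complex and the saddle point both come out a few kcal/mol too low relative to the separated molecules.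

Now hold the structures still and ask what the choice of method does to the height. Keeping the structures of the saddle point and of the minima on both sides as B3LYP-D3(BJ)/def2-SVP gave them, the barrier in electronic energy above the separated molecules in the gas phase is 4.7 kcal/mol at B3LYP-D3(BJ)/def2-SVP, 8.5 kcal/mol at M06-2X/6-311+G(d,p), 6.8 kcal/mol at M06-2X/6-31G(d), 5.3 kcal/mol at PBE0-D3(BJ)/def2-TZVP and 11.5 kcal/mol at ωB97M-V/def2-TZVP. Each move away from the level of the geometries can be read on its own. Going from B3LYP-D3(BJ)/def2-SVP to M06-2X/6-31G(d)//B3LYP-D3(BJ)/def2-SVP, in electronic energy in the gas phase, raises the barrier, counted from the separated molecules, by 2.1 kcal/mol. Likewise, going from B3LYP-D3(BJ)/def2-SVP to M06-2X/6-311+G(d,p)//B3LYP-D3(BJ)/def2-SVP, in electronic energy in the gas phase, raises the barrier, counted from the separated molecules, by 3.8 kcal/mol. Then, going from B3LYP-D3(BJ)/def2-SVP to PBE0-D3(BJ)/def2-TZVP//B3LYP-D3(BJ)/def2-SVP, in electronic energy in the gas phase, moves the barrier, counted from the separated molecules, by 0.6 kcal/mol, which counts as about the same.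

One question on the surroundings remains: what does a continuum around the molecules do to the count? Going from the gas phase to a conductor-like polarizable continuum model of toluene at B3LYP-D3(BJ)/def2-SVP, in electronic energy, moves the barrier, counted from the separated molecules, by 0.7 kcal/mol, which counts as about the same. Going from the gas phase to the SMD (solvation model based on density) continuum model of toluene at B3LYP-D3(BJ)/def2-SVP, in electronic energy, lowers the barrier, counted from the separated molecules, by 1.7 kcal/mol. Going from the gas phase to a conductor-like polarizable continuum model of acetonitrile at B3LYP-D3(BJ)/def2-SVP, in electronic energy, raises the barrier, counted from the separated molecules, by 1.2 kcal/mol.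

Where does the step lead? The path ends with a reaction energy of -49.4 kcal/mol in electronic energy between the minima at the two ends of the path at ωB97M-V/def2-TZVP//B3LYP-D3(BJ)/def2-SVP in the gas phase. A second figure is a reaction energy of -54.8 kcal/mol in electronic energy between the minima at the two ends of the path at B3LYP-D3(BJ)/def2-SVP in the gas phase. The calculation also has a reaction energy of -51.7 kcal/mol in electronic energy between the separate, relaxed molecules of the two sides at ωB97M-V/def2-TZVP//B3LYP-D3(BJ)/def2-SVP in the gas phase. The blind forecast of -45.0 kcal/mol for the reaction energy in electronic energy between the separate, relaxed molecules of the two sides at ωB97M-V/def2-TZVP//B3LYP-D3(BJ)/def2-SVP in the gas phase lies 6.7 kcal/mol over the calculated value.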